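`FC(F)[C:5]#[N+:3][S-:6].C[N:4]=[CH2:8]`

Two bonds have to be made, C5-N4 and S6-C8, and the drawing marks none that breaks outright: `FC(F)[C:5]#[N+:3][S-:6].C[N:4]=[CH2:8]>>C[N:4]1[C:5](C(F)F)=[N:3][S:6][CH2:8]1`. The step drawn here, read from left to right, is a 1,3-dipolar cycloaddition of a nitrile sulfide to an imine.

Take nothing here on trust; read the drawing atom by atom. On the left stands `FC(F)[C:5]#[N+:3][S-:6]`, a chain of C5, N3 and S6 in which N3 carries the formal plus charge and S6 the formal minus charge. C5 bears the difluoromethyl group. Beside it stands `[CH2:8]=[N:4]C`, where N4 carries a methyl group and C8 is a methylene end. N4 is doubly bonded to C8. On the right stands `C[N:4]1[CH2:8][S:6][N:3]=[C:5]1C(F)F`, which holds a five-membered ring. Read round that ring, the atoms run N4, C5, N3, S6, C8 and back to N4. C5-N4 and S6-C8 are the new bonds that close it. The formal charges on N3 and S6 are gone from the right-hand side. C5-N3, drawn triple on the left, is drawn double on the right. N4-C8, drawn double on the left, drops to a single bond.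

Heights and lengths along the way lie beyond a drawing, and a sceptic asks for both. Here the level is B3LYP-D3(BJ)/def2-SVP in the gas phase, energies are told in electronic energy and a barrier is measured from the complex of the two partners, save where something else is named. By bond order is meant the Wiberg bond order in the IAO basis. What separates C5 from N4, and S6 from C8, near the start? 2% into the stretch of the path in which the bonds change, the electronic energy at B3LYP-D3(BJ)/def2-SVP in the gas phase stands at 3.5 kcal/mol above the complex of the two partners; C5-N4 is 2.42 Å long (bond order 0.08), S6-C8 is 3.13 Å long (0.06).

Look next at the top of the climb. How high is it? The saddle point carries a barrier that comes to 6.3 kcal/mol in electronic energy above the complex of the two partners at B3LYP-D3(BJ)/def2-SVP in the gas phase, and beside it stands a barrier that comes to 7.9 kcal/mol in electronic energy above the complex of the two partners at ωB97M-V/def2-TZVP//B3LYP-D3(BJ)/def2-SVP in the gas phase. Where does the transition state lie? The transition state lies at 22% of the stretch of the path in which the bonds change. How far have the bond changes come there? Judged by how far the bond changes have come at the transition state, 21% on average (under 40% early, over 60% late), the transition state is early; the per cent of the stretch says where it lies on the way, which is another measure. The path runs in one stage.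

Now turn back to C5 and N4, and to S6 and C8. What has become of them at a point beneath the complex? 74% into the stretch of the path in which the bonds change, the electronic energy at B3LYP-D3(BJ)/def2-SVP in the gas phase stands at 21.9 kcal/mol below the complex of the two partners; C5-N4 is 1.44 Å long (bond order 0.99), S6-C8 is 2.24 Å long (0.73). From the point at 74% of that stretch the energy has 15.9 kcal/mol yet to fall to the minimum at the product end of the path. The calculation gives a reaction energy that comes to -37.8 kcal/mol in electronic energy between the minima at the two ends of the path at B3LYP-D3(BJ)/def2-SVP in the gas phase.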